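In `C/[N+:2]([CH2-:3])=[CH:8]\[C:7](C)=O.CC[C:1]#[C:5]C>>CC[C:1]1=[C:5](C)[CH2:3][N:2](C)[C@@H:8]1[C:7](C)=O`, the bonds to be made are C8-C1 and C3-C5, and no bond is drawn as broken. As drawn, from left to right, this step is a 1,3-dipolar cycloaddition of an azomethine ylide to an alkyne.

The ylide is a chain of three atoms, C3, N2 and C8. C3 is a methylene end with a formal negative charge. N2 has a formal positive charge and a methyl group, and it is joined to C8 by a double bond. C8, the other end of the chain, has one hydrogen and an acetyl group, whose carbonyl carbon is C7. In the alkyne, C1 has an ethyl group, C5 has a methyl group, and a triple bond joins the two. The product has a ring of five atoms, in the order N2, C3, C5, C1, C8. The acetyl group and the ethyl group stand on neighbouring ring atoms, C8 and C1, and the methyl group on C5 stands next to the methylene C3. C1-C5 is a double bond in the product, the carbon-nitrogen bond of the ring at C8 is a single bond, and N2 carries no formal charge. C8 is a stereocentre, drawn as one configuration.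

Every barrier here is an electronic energy at B3LYP-D3(BJ)/def2-SVP; a solvent model enters by single points alone, on the geometries optimised in the gas phase; the zero of every barrier is the separated molecules. For this step the calculation gives a barrier of 4.3 kcal/mol in the gas phase and of 7.1 kcal/mol in a conductor-like polarizable continuum model of acetonitrile, a shift of +2.8 kcal/mol with the change of medium. Looking at all 142 counted steps of this class, a median shift of +2.6 kcal/mol is found, and a span of +1.8 kcal/mol to +3.2 kcal/mol for eight of ten; this step belongs to those counted and lies within that span. With a further step of the class in view, add 2.6 kcal/mol to the value in the gas phase, and the result estimates that step's barrier in the conductor-like model of acetonitrile, in most cases within 0.8 kcal/mol, the farthest that the span runs from its median; such a margin leaves the continuum model's own error aside. For the step at hand, 4.3 kcal/mol plus 2.6 kcal/mol gives 6.9 kcal/mol; the calculation in the conductor-like model of acetonitrile gives 7.1 kcal/mol; the gap, 0.2 kcal/mol, lies inside the margin; without the 2.6 kcal/mol of the rule the gap is 2.8 kcal/mol.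

How often such an estimate holds was counted on some computed cases of the class; for further cases it may hold less often.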